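Dimethoxymethyl member: `COC(OC)[C@@H:4]([CH2:5][CH:7]=[CH2:2])[CH:8]=[CH2:3]>>COC(OC)/[CH:4]=[CH:8]/[CH2:3][CH2:2][CH:7]=[CH2:5]`

Phenoxy member: `c1ccc(O[C@H:4]([CH2:5][CH:7]=[CH2:2])[CH:8]=[CH2:3])cc1>>c1ccc(O/[CH:4]=[CH:8]/[CH2:3][CH2:2][CH:7]=[CH2:5])cc1`

Each of the two reactions drawn here, read from left to right, is a Cope rearrangement.

The one change between the two structures is the group on C4: a dimethoxymethyl group in the dimethoxymethyl member, a phenoxy group in the phenoxy member. Each reactant is an open-chain diene with one stereocentre, C4, which carries a hydrogen, the varied group and two carbon arms. One arm is an allyl unit: methylene C5, then C7, which is double-bonded to terminal C2. The other is a vinyl unit: C8, double-bonded to terminal C3. The reacting chain has six carbons, in the order C2, C7, C5, C4, C8, C3. In both members, C2-C3 forms between the chain ends and C5-C4 breaks at its centre. C7-C5 and C4-C8 each rise to a double bond; C2-C7 and C8-C3 each drop to a single bond. The varied group sits directly on C4, an atom that loses a bond. The dimethoxymethyl member attaches it through a carbon bearing two methoxy groups; the phenoxy member attaches it through oxygen, which links C4 to a phenyl ring. Each product is an open-chain diene with a terminal double bond at C5 and C7, methylene carbons C2 and C3, and an E double bond at C8 and C4, with the varied group still on C4.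

All barriers here are electronic energies in the gas phase; a gap is called only where it is larger than 1.0 kcal/mol; the two barriers have one kind of zero: the reactant at its lowest located minimum; each structure is the one optimised at B3LYP-D3(BJ)/def2-SVP, whatever the level of its energy.

At M06-2X/def2-TZVP, the dimethoxymethyl member has a barrier of 35.8 kcal/mol and the phenoxy member one of 36.5 kcal/mol: the two lie 0.7 kcal/mol apart, too close to call.

At ωB97M-V/def2-TZVP one finds a barrier of 37.9 kcal/mol for the dimethoxymethyl member and of 39.0 kcal/mol for the phenoxy member: the two lie 1.1 kcal/mol apart, and the dimethoxymethyl member has the lower barrier.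

The dimethoxymethyl member's barrier moves by +2.1 kcal/mol from M06-2X/def2-TZVP to ωB97M-V/def2-TZVP, the phenoxy member's by +2.5 kcal/mol; taken as the phenoxy member's barrier less the dimethoxymethyl member's, the gap is +0.7 kcal/mol at M06-2X/def2-TZVP and +1.1 kcal/mol at ωB97M-V/def2-TZVP, a move of 0.4 kcal/mol.

Across 249 counted pairs of 192 reactions in this class, the sizes of the moves have these medians: 2.4 kcal/mol for a barrier, 0.3 kcal/mol for a gap; for eight of ten gaps the move is 0.5 kcal/mol or less; the order that is called at M06-2X/def2-TZVP, in 147 pairs, stands at ωB97M-V/def2-TZVP in 133, is turned round in none and is too close to call in 14; the count holds this pair too.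

Should a further pair of this class come up, the gap at M06-2X/def2-TZVP stands for the gap at ωB97M-V/def2-TZVP, give or take 0.5 kcal/mol in eight cases of ten; against a gap's 0.3 kcal/mol, a barrier's own median move is 2.4 kcal/mol: twice as much or more; how true either level is lies outside these numbers.

With 0.4 kcal/mol, the move of this pair's gap lies within the 0.5 kcal/mol that eight of ten keep; at M06-2X/def2-TZVP the two are too close to call; at ωB97M-V/def2-TZVP the dimethoxymethyl member has the lower barrier.

How often such an estimate holds was counted on some computed cases of the class; for further cases it may hold less often.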